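The case pairs the nitrone `C1CC1[N+:9](=[CH2:5])[O-:8]` with the alkene `N#CC[CH:4]=[CH2:3]`. Read from the drawings, the nitrone carries a formal positive charge on N9 and a formal negative charge on O8. N9 bears a cyclopropyl group, and C5 is an unsubstituted methylene end. In the alkene, C3 is likewise a terminal methylene carbon, while C4 carries a methylene group that in turn holds the cyano group. The cyano group is thus separated from the reacting double bond by one saturated carbon.

The product `N#CC[C@H:4]1[O:8][N:9](C2CC2)[CH2:5][CH2:3]1` is a saturated ring of five atoms containing adjacent oxygen and nitrogen. Two bonds form: C5-C3 forms between the two methylene ends, and O8-C4 forms at the substituted alkene carbon. In the drawings C5-N9 drops to a single bond, and C3-C4 drops to a single bond as well. The formal charges on N9 and O8 are gone in the product, and C4 becomes a stereocentre. At the transition state the reacting atoms form a ring of five atoms, and the calculated arrangement is exo.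

Several matters remain open once the drawings have been read. How high is the barrier? Where on the path does the transition state lie? Do the bond changes occur in a single event or in separate ones? How far apart do the atoms of the two new bonds stand at given points of the path?

Two conventions are needed for what comes next: bond orders are Wiberg bond orders in the IAO basis, and what follows is electronic energy at B3LYP-D3(BJ)/def2-SVP in the gas phase wherever nothing else is named, with each barrier counted from the complex of the two partners.

The place to start is on the reactant side of the path, with the two contacts that become ring bonds. In the calculation, at 25% of the stretch of the path in which the bonds change the electronic energy at B3LYP-D3(BJ)/def2-SVP in the gas phase is 7.6 kcal/mol above the complex of the two partners, with C5-C3 at 2.48 Å (bond order 0.13), O8-C4 at 2.39 Å (0.12).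

The next thing to locate is the top of the profile. According to the computed path, the transition state lies at 51% of the stretch of the path in which the bonds change, and judged by how far the bond changes have come, the transition state is central. The height of this saddle point is a barrier in electronic energy above the complex of the two partners at B3LYP-D3(BJ)/def2-SVP in the gas phase that comes to 13.2 kcal/mol. A single-point evaluation on the same geometry yields a barrier in electronic energy above the complex of the two partners at ωB97M-V/def2-TZVP//B3LYP-D3(BJ)/def2-SVP in the gas phase that comes to 16.5 kcal/mol.

On the question of how the bond changes are distributed, along the path the bonds change in one stage. For the two new bonds individually, C5-C3 is half changed at 54% of the stretch of the path in which the bonds change, while O8-C4 is half changed at 62% of that stretch. The case supports no statement beyond these two positions.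

What remains is the product end of the path, where the ring atoms can be inspected once again through the same two distances and their bond orders. There, at 98% of the stretch of the path in which the bonds change the electronic energy at B3LYP-D3(BJ)/def2-SVP in the gas phase is 14.9 kcal/mol below the complex of the two partners, with C5-C3 at 1.57 Å (bond order 0.96), O8-C4 at 1.61 Å (0.84).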